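Let me set out the fork. Every path starts from the same two molecules: the diene `Br[C:2]([CH:4]=[CH2:9])=[CH2:6]` and the aldehyde `C1CC([CH:8]=[O:3])C1`. I look at the diene. C6 and C9 are its two ends. The bromine stands on C2, and C2 is bonded to C6 and C4. I look at the aldehyde. C8 carries the cyclobutyl group and is double-bonded to O3.

Two new bonds form on every path, and I have to decide which diene end meets which aldehyde atom. There are two ways to pair them. The meta orientation is drawn as `Br[C:2]([CH:4]=[CH2:9])=[CH2:6].C1CC([CH:8]=[O:3])C1>>Br[C:2]1=[CH:4][CH2:9][O:3][C@H:8](C2CCC2)[CH2:6]1`. Here C6-C8 forms and C9-O3 forms. The para orientation is drawn as `Br[C:2]([CH:4]=[CH2:9])=[CH2:6].C1CC([CH:8]=[O:3])C1>>Br[C:2]1=[CH:4][CH2:9][C@H:8](C2CCC2)[O:3][CH2:6]1`. Here C9-C8 forms and C6-O3 forms. Each orientation then comes in two shapes, exo and endo, which gives four paths to follow.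

Now the product side. Both meta paths end in `Br[C:2]1=[CH:4][CH2:9][O:3][C@H:8](C2CCC2)[CH2:6]1`. The exo para path ends in `Br[C:2]1=[CH:4][CH2:9][C@H:8](C2CCC2)[O:3][CH2:6]1`, and the endo para path ends in `Br[C:2]1=[CH:4][CH2:9][C@@H:8](C2CCC2)[O:3][CH2:6]1`. These two para structures are mirror images: the hand drawn at C8 is arbitrary, and each para path gives both. Each product holds a ring of six atoms. C2-C4 rises to a double bond. C8-O3 drops to a single bond. C6-C2 drops to a single bond, and so does C4-C9.

Three questions are open. How high is each barrier? Within the meta orientation, which shape has the lower one? And what separates the two orientations?

I will take the transition states one at a time, in a fixed order. At each one the reacting atoms form a ring of six atoms. Before I read any distance, I fix my terms: the charges are IAO charges and the bond orders are of Wiberg's kind, in the IAO basis, at B3LYP-D3(BJ)/def2-SVP. I begin with the exo meta path, where the optimised structure has 2.08 Å for C6-C8 and 2.01 Å for C9-O3 at the transition state of the exo meta path. Keeping the exo shape, I turn to the para orientation and find 2.10 Å for C9-C8 and 1.98 Å for C6-O3 at the transition state of the exo para path. How do the two new bonds stand against each other there? C9-C8 and C6-O3 are about equally far along at the transition state of the exo para path. Next I go to the endo shape, where the computed structure has 2.06 Å for C9-C8 and 1.98 Å for C6-O3 at the transition state of the endo para path. The fourth structure has 2.07 Å for C6-C8 and 2.00 Å for C9-O3 at the transition state of the endo meta path.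

Where do these saddle points lie along their paths? The transition state is central in all four paths.

What about the two diene ends? I check their charges in each orientation. The meta orientation gives me C6 with a charge of -0.30 e at the transition state of the exo meta path and C9 with a charge of -0.12 e. The para orientation gives me C9 with a charge of -0.29 e at the transition state of the exo para path and C6 with a charge of -0.13 e.

Now I need the energies, and I fix the convention: the level is ωB97M-V/def2-TZVP//B3LYP-D3(BJ)/def2-SVP in the gas phase, the energies are given in electronic energy and a barrier is counted from the separated molecules, unless something else is named. All four paths share one zero. The calculation places them like this: in rising order of the barrier in electronic energy above the separated molecules at ωB97M-V/def2-TZVP//B3LYP-D3(BJ)/def2-SVP in the gas phase: the endo meta path, 23.5 kcal/mol; the exo meta path, 25.1 kcal/mol, and the endo para path, 25.7 kcal/mol, about the same; the exo para path, 27.2 kcal/mol.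

I go back to the meta pair. The endo meta path is favoured over the exo meta path, of the paths computed. I want the size of that gap as well: the barrier in electronic energy above the separated molecules at ωB97M-V/def2-TZVP//B3LYP-D3(BJ)/def2-SVP in the gas phase of the endo meta path lies 1.6 kcal/mol below that of the exo meta path.

Next I hold the endo shape and switch the orientation: the barrier in electronic energy above the separated molecules at ωB97M-V/def2-TZVP//B3LYP-D3(BJ)/def2-SVP in the gas phase of the endo meta path lies 2.2 kcal/mol below that of the endo para path. Across the four paths I count a range of 3.7 kcal/mol between the lowest and the highest value of the barrier in electronic energy above the separated molecules at ωB97M-V/def2-TZVP//B3LYP-D3(BJ)/def2-SVP in the gas phase in the series.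

What about the product side of each path? I compare the four reaction energies: in rising order of the reaction energy in electronic energy between the separate, relaxed molecules of the two sides at ωB97M-V/def2-TZVP//B3LYP-D3(BJ)/def2-SVP in the gas phase: the endo meta path, -29.7 kcal/mol, and the exo meta path, -29.7 kcal/mol, and the endo para path, -29.3 kcal/mol, and the exo para path, -29.3 kcal/mol, about the same.

One last check stays with the meta pair. For the exo shape I read a barrier on the exo meta path of 20.0 kcal/mol in electronic energy above the separated molecules at B3LYP-D3(BJ)/def2-SVP in the gas phase. Beside it I set a barrier on the endo meta path of 17.9 kcal/mol in electronic energy above the separated molecules at B3LYP-D3(BJ)/def2-SVP in the gas phase.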